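`Fc1ccccc1[C:1]#[N+:6][N-:3][CH:7]=[CH2:2]`

Notes to self on this step. C1 carries an ortho-fluorophenyl group, with the fluorine on the ring carbon next to the point of attachment, and C2 is the unsubstituted methylene end of a vinyl group. The vinyl group stands on N3, which has a formal minus charge, and N6 has a formal plus charge. The step as drawn: `Fc1ccccc1[C:1]#[N+:6][N-:3][CH:7]=[CH2:2]>>Fc1ccccc1[C:1]1=[N:6][N:3]=[CH:7][CH2:2]1`. The step drawn here, read from left to right, is a 1,5-electrocyclisation of an N-vinyl nitrile imine.

The left side is one open-chain molecule, in which C1 is triply bonded to N6 and C7 is doubly bonded to C2. The right side is one molecule with no formal charges. It holds a five-membered ring containing two adjacent nitrogens, with the fluorinated aryl group as its substituent. C1-C2 is the new bond, and it closes that ring: C1 has no hydrogen on it, and C2 brings two. C1-N6 drops from a triple bond to a double bond. N3-C7 rises to a double bond. C7-C2 drops to a single bond.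

In this class one molecule becomes another; the level is B3LYP-D3(BJ)/def2-SVP in the gas phase, for geometries and harmonic frequencies too; both reaction energies are differences between the reactant and the product, each at its lowest located minimum, product side less reactant side; 298.15 K, every species an ideal gas at 1 atm. The correction of this step is +3.3 kcal/mol: its reaction energy is -38.7 kcal/mol in electronic energy and -35.4 kcal/mol in free energy. Of this correction +0.4 kcal/mol is zero-point energy and thermal enthalpy and +2.9 kcal/mol the entropy term. Over all 14,077 computed steps in which one molecule becomes another, whatever their class, none larger than 26 non-hydrogen atoms, 0.0 kcal/mol is the median correction, and from -1.7 kcal/mol to +2.8 kcal/mol lie four in five; so a step of no known class is estimated by its electronic reaction energy unchanged, with 2.8 kcal/mol as the margin. Narrowed to this class (133 counted steps) the median correction is +3.5 kcal/mol and four in five fall between +2.4 kcal/mol and +4.0 kcal/mol; the step told here stands inside that range. To estimate the reaction energy in free energy of a further step of this class, add 3.5 kcal/mol to its electronic reaction energy and allow 1.1 kcal/mol, that range's farthest reach from its median; neither margin says how accurate a reaction energy is at this level: each measures the spread of the correction. Here the rule by the count of molecules leaves -38.7 kcal/mol as it stands, and the calculation gives -35.4 kcal/mol: a gap of 3.3 kcal/mol, outside that rule's margin of 2.8 kcal/mol. By the class's median, -38.7 kcal/mol plus 3.5 kcal/mol, the estimate for this step is -35.2 kcal/mol: a gap of 0.2 kcal/mol to the computed -35.4 kcal/mol, inside the class's margin of 1.1 kcal/mol; of the two the class's rule lands nearer. This step's electronic reaction energy is better taken from ωB97M-V/def2-TZVP, which on the same geometries gives -50.9 kcal/mol.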